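Let us put the step on the board: `CCC[C:9]#[N+:1][S-:6].Fc1cc(F)cc([C:3]#[N:8])c1>>CCC[c:9]1[n:1][s:6][c:3](-c2cc(F)cc(F)c2)[n:8]1`. On the left, C9 carries a propyl chain and is triple-bonded to N1, and N1 carries S6; the drawing gives N1 a positive and S6 a negative formal charge. In the partner, C3 is triple-bonded to N8, and C3 carries a phenyl ring with fluorine at both meta positions. As drawn, from left to right, this step is a 1,3-dipolar cycloaddition of a nitrile sulfide to a cyano group. Two bonds form, C9-N8 and S6-C3. The product is a five-membered ring with the propyl chain on one carbon and the difluorophenyl ring on the other.

Now, when we say the barrier of this step, what do we mean? Which kind of energy do we take, and from which zero do we count? One saddle point can carry several correct numbers, so we go through them one at a time. What follows is electronic energy at ωB97M-V/def2-TZVP on geometries from B3LYP-D3(BJ)/def2-SVP in the gas phase, with each barrier counted from the separated molecules, wherever nothing else is named. On that convention the calculation gives the saddle point a 6.5 kcal/mol barrier above the separated molecules, in electronic energy at ωB97M-V/def2-TZVP//B3LYP-D3(BJ)/def2-SVP in the gas phase.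

Now we widen the kind of energy, one term at a time. The first correction on the board gives a 7.2 kcal/mol barrier above the separated molecules, in electronic energy with zero-point energy at ωB97M-V/def2-TZVP//B3LYP-D3(BJ)/def2-SVP in the gas phase. The enthalpy of activation is the heat taken up at constant pressure in going from the starting molecules to the saddle point. Written that way, the step has a 7.0 kcal/mol barrier above the separated molecules, in enthalpy at ωB97M-V/def2-TZVP//B3LYP-D3(BJ)/def2-SVP in the gas phase. Free energy comes next, and the saddle point now carries a 19.2 kcal/mol barrier above the separated molecules, in free energy (harmonic, 1 atm) at ωB97M-V/def2-TZVP//B3LYP-D3(BJ)/def2-SVP in the gas phase. The treatment of the low modes is the next thing we can change, and the calculation then gives a 20.7 kcal/mol barrier above the separated molecules, in free energy (low modes after Grimme, 1 atm) at ωB97M-V/def2-TZVP//B3LYP-D3(BJ)/def2-SVP in the gas phase. The standard state remains to be changed, in each of the two treatments. One carries a 17.3 kcal/mol barrier above the separated molecules, in free energy (harmonic, 1 M) at ωB97M-V/def2-TZVP//B3LYP-D3(BJ)/def2-SVP in the gas phase. The other carries an 18.8 kcal/mol barrier above the separated molecules, in free energy (low modes after Grimme, 1 M) at ωB97M-V/def2-TZVP//B3LYP-D3(BJ)/def2-SVP in the gas phase.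

So far every count has started from the separated molecules. Where else can it start? Our second zero gives a 15.2 kcal/mol barrier above the complex of the two partners, in electronic energy at ωB97M-V/def2-TZVP//B3LYP-D3(BJ)/def2-SVP in the gas phase. That zero also carries a 17.0 kcal/mol barrier above the complex of the two partners, in free energy (low modes after Grimme, 1 M) at ωB97M-V/def2-TZVP//B3LYP-D3(BJ)/def2-SVP in the gas phase. How far apart do the two zeros lie? Counted from the complex of the two partners the barrier in electronic energy at B3LYP-D3(BJ)/def2-SVP in the gas phase is 10.7 kcal/mol higher than counted from the separated molecules. Keep basis-set superposition in mind: with a double-zeta basis, partners that sit close use each other's basis functions, so the complex and the saddle point both come out a few kcal/mol too low relative to the separated molecules.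

Where does the step lead? We write down a reaction energy that comes to -43.5 kcal/mol between the minima at the two ends of the path, in electronic energy at B3LYP-D3(BJ)/def2-SVP in the gas phase. The path also has a reaction energy that comes to -48.9 kcal/mol between the minima at the two ends of the path, in electronic energy at ωB97M-V/def2-TZVP//B3LYP-D3(BJ)/def2-SVP in the gas phase.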